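The methyl member: `C/[CH:1]=[CH:6]/[CH:9]=[CH2:4].N#C[C:7]#[C:3]C#N>>C[C@H:1]1[CH:6]=[CH:9][CH2:4][C:7](C#N)=[C:3]1C#N`. The nitro member: `O=[N+]([O-])/[CH:1]=[CH:6]/[CH:9]=[CH2:4].N#C[C:7]#[C:3]C#N>>N#C[C:7]1=[C:3](C#N)[C@H:1]([N+](=O)[O-])[CH:6]=[CH:9][CH2:4]1`. Taken from left to right as drawn, the one reaction is a Diels-Alder reaction with an alkyne as the dienophile and so is the other.

Both reactions share one alkyne on the left-hand side: C7 and C3 are joined by a triple bond, and each bears a cyano group. The other molecule on that side has, in each case, a chain of four carbons, with the double bonds C6-C1 and C4-C9 joined through the single bond C9-C6, and with C4 as a methylene end. The right-hand side of each reaction is one molecule, built on a ring of six carbon atoms: C1, C6, C9, C4, C7 and C3. This molecule has two bonds that the left-hand side lacks, C4-C7 and C1-C3. No link between two atoms is gone: C6-C1 and C4-C9 each drop to a single bond, C7-C3 drops to a double bond, and C9-C6 rises to a double bond. The one changed group is the substituent on C1: a methyl group in the methyl member, and in the nitro member a nitro group, bonded through its nitrogen. On the left-hand side this group sits on C1, a doubly bonded end of the chain, and so directly on an atom whose bonds change. On the right-hand side it sits on the same atom, now a ring carbon with single bonds to C6, C3, the group and one hydrogen.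

The same structures, those optimised at B3LYP-D3(BJ)/def2-SVP, are used at both levels; which member has the lower, that is the more negative, reaction energy is said only for differences above 1.0 kcal/mol; the reaction energies compared are electronic ones, for the gas phase; right-hand side less left-hand side, taken between the separate, relaxed molecules of the two sides: that is either member's reaction energy. At B3LYP/def2-SVP the methyl member shows a reaction energy of -56.1 kcal/mol, the nitro member one of -52.4 kcal/mol: a difference of 3.7 kcal/mol, and the methyl member lies lower. At B3LYP-D3(BJ)/def2-SVP, -65.2 kcal/mol is computed as the reaction energy of the methyl member, -61.6 kcal/mol as that of the nitro member: a difference of 3.6 kcal/mol, and the methyl member lies lower. Run the nitro member's reaction forwards and the methyl member's backwards, on paper: the energy of that exchange is the nitro member's reaction energy less the methyl member's. Putting B3LYP-D3(BJ)/def2-SVP in place of B3LYP/def2-SVP shifts the methyl member's reaction energy by -9.1 kcal/mol and the nitro member's by -9.2 kcal/mol; that takes the difference from +3.7 kcal/mol to +3.6 kcal/mol: a change of 0.1 kcal/mol. For 67 pairs from 89 reactions of the class, 0.2 kcal/mol is the median size of a difference's change, 8.3 kcal/mol that of a reaction energy's shift; in eight pairs out of ten the change is 0.6 kcal/mol or less; ranking is possible at B3LYP/def2-SVP for 51 pairs: at B3LYP-D3(BJ)/def2-SVP the ranking comes out the same in 49, opposite in none, too close to call in 2; this pair was itself counted. For one more pair from the class, take the difference as it stands at B3LYP/def2-SVP and use that value at B3LYP-D3(BJ)/def2-SVP: eight pairs out of ten stay within 0.6 kcal/mol; the lower member stays the lower in 49 of 51 pairs that can be ranked; the 0.2 kcal/mol of a difference compares with 8.3 kcal/mol for a reaction energy on its own: at least double; the 0.6 kcal/mol reflects how the differences scatter, not how accurate either level is. This pair's own difference changes by 0.1 kcal/mol between the two settings, within the rule's 0.6 kcal/mol; at B3LYP/def2-SVP as at B3LYP-D3(BJ)/def2-SVP, the lower reaction energy belongs to the methyl member.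

How often such an estimate holds was counted on some computed cases of the class; for further cases it may hold less often.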